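Let me start with what the two paths share. The starting molecules are the same: `F[C:5](=[CH2:1])[CH:2]=[O:7]` and `C1[CH:8]=[CH:6]1`. The first carries a fluorine on C5. C5 is double-bonded to the methylene end C1 and single-bonded to C2. C2 is the aldehyde carbon, double-bonded to O7. That gives me a chain of four atoms: C1, C5, C2, O7. The other molecule is a three-membered carbon ring with one double bond, C8-C6.

Now the bonds. I write the reaction out once, for the exo path: `F[C:5](=[CH2:1])[CH:2]=[O:7].C1[CH:8]=[CH:6]1>>F[C:5]1=[CH:2][O:7][C@@H:6]2C[C@@H:8]2[CH2:1]1`. Two bonds form. C1-C8 is a new bond between carbons. O7-C6 is a new bond between oxygen and carbon. Inside the chain, C1-C5 drops to a single bond. C2-O7 drops to a single bond. C5-C2 rises to a double bond. In the small ring, C8-C6 drops to a single bond. I count the reacting atoms: C1, C5, C2, O7, C6, C8. At the transition state they form a ring of six atoms. That holds for both paths.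

The product keeps the three-membered ring, now fused along C8-C6 to a new ring that holds the oxygen. The fluorine stays on C5.

Where is the fork, then? The list of changing bonds is identical. The paths differ in how the small ring is turned at the transition state, exo or endo. The exo path ends at `FC1=CO[C@@H]2C[C@@H]2C1`. The endo path ends at `FC1=CO[C@H]2C[C@H]2C1`. These two drawings are mirror images, and each path gives both enantiomers.

My open questions. How do the two saddle points compare in geometry? Where on the way from reactants to product do they lie? How high is each barrier? Do the two product sides differ in energy?

Geometry comes before energy. I need one definition before I talk about bond progress: by bond order is meant the Wiberg bond order in the IAO basis, at B3LYP-D3(BJ)/def2-SVP. Setting the saddle points side by side, the two paths are about the same in the C1-C8 distance, the O7-C6 distance, the mean share of their change in bond order that the two forming bonds have made and the synchronicity, all at the transition state. That covers both forming bonds, and I leave it there. On position along the path, the transition state is early in both paths.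

Now I need energies, and a convention for them: what follows is electronic energy at ωB97M-V/def2-TZVP on geometries from B3LYP-D3(BJ)/def2-SVP in the gas phase wherever nothing else is named, with each barrier counted from the separated molecules.

I take the product sides before the barriers. In the calculation, the reaction energy in electronic energy between the separate, relaxed molecules of the two sides at ωB97M-V/def2-TZVP//B3LYP-D3(BJ)/def2-SVP in the gas phase on the endo path, -54.4 kcal/mol, and that on the exo path, -54.4 kcal/mol, are about the same. I commit to that and move on.

Next, the barriers from the common zero of separated molecules. I look at the level of the geometries to begin with. There, the barrier in electronic energy above the separated molecules at B3LYP-D3(BJ)/def2-SVP in the gas phase on the exo path, 10.1 kcal/mol, is higher than that on the endo path, 6.2 kcal/mol.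

Then the same question with the single-point energies. Computed this way, from the endo path to the exo path the barrier in electronic energy above the separated molecules at ωB97M-V/def2-TZVP//B3LYP-D3(BJ)/def2-SVP in the gas phase goes up by 4.2 kcal/mol, from 12.9 kcal/mol to 17.1 kcal/mol.

The verdict on the fork remains: the endo path is favoured over the exo path, of the paths computed.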